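`C[C:7]([CH3:3])=[C:10](C)[CH-:9][N+:5]#[C:8]c1ccccc1>>C[C:7](=[CH2:3])/[C:10](C)=[CH:9]\[N:5]=[CH:8]\c1ccccc1`

`C[C:7]([CH3:3])=[C:10](C)[CH-:9][N+:5]#[C:8]C#N>>C[C:7](=[CH2:3])/[C:10](C)=[CH:9]\[N:5]=[CH:8]\C#N`

The pair shown is made of two reactions of a single class: each time, from left to right as drawn, a [1,6] shift of hydrogen from a methyl group, cis to the dipole on the far carbon of the vinyl group, to the nitrile carbon of a C-vinyl nitrile ylide, giving a 2-azatriene.

The phenyl member and the cyano member share one labelled chain of six heavy atoms, C3, C7, C10, C9, N5 and C8, and one hydrogen atom, H3. On the left-hand side of each stands a nitrile ylide: C3 is a methyl carbon on C7, a double bond joins C7 and C10, C9 carries the formal negative charge, N5 carries the formal positive charge, and C8 is the nitrile carbon, triply bonded to nitrogen. On the right-hand side of each stands an azatriene with no formal charges. In both reactions, H3-C8 forms and H3-C3 breaks. C3-C7 rises to a double bond, C10-C9 rises to a double bond, and C7-C10 drops to a single bond. The carbon-nitrogen triple bond of the left-hand side is a double bond on the right-hand side. The one group changed is the substituent on C8: a phenyl group in the phenyl member, a cyano group in the cyano member. On both sides of each reaction this group is bonded directly to C8, an atom whose bonds change, and on the right-hand side it shares that atom with the former H3.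

Right-hand side less left-hand side, taken between the reactant and the product, each at its lowest located minimum: that is either member's reaction energy; reaction energies are ranked with their signs, the more negative being the lower, and not ranked at 1.0 kcal/mol or less apart; the four reaction energies are electronic energies, computed at B3LYP-D3(BJ)/def2-SVP; the structures of reactants and products were optimised once, in the gas phase, and both media use them. For the reaction energy in the gas phase the calculation returns -25.5 kcal/mol for the phenyl member and -20.3 kcal/mol for the cyano member; the phenyl member's reaction energy is the lower of the two, by 5.2 kcal/mol. In a conductor-like polarizable continuum model of acetonitrile, -24.8 kcal/mol is computed as the reaction energy of the phenyl member, -19.7 kcal/mol as that of the cyano member; the phenyl member's reaction energy is the lower of the two, by 5.1 kcal/mol. The difference, the cyano member's reaction energy less the phenyl member's, is what a formal exchange would cost or give: the cyano member's reaction forwards together with the phenyl member's backwards. The step from the gas phase to the conductor-like model of acetonitrile changes the reaction energy of the phenyl member by +0.7 kcal/mol and that of the cyano member by +0.6 kcal/mol; with its sign, the difference is +5.2 kcal/mol before and +5.1 kcal/mol after the change, 0.1 kcal/mol apart. For this class the count runs over 123 pairs, which draw on 113 reactions: signs aside, the median is 0.3 kcal/mol for a reaction energy's shift and 0.3 kcal/mol for a difference's change, and 0.7 kcal/mol bounds the change in eight pairs out of ten; a lower member can be named in the gas phase in 88 pairs: in the conductor-like model of acetonitrile the same member is lower in 78, the other in none, and the call is too close in 10; the pairs counted for the class include this pair. Given a further pair from this class, the difference in the conductor-like model of acetonitrile can be put equal to the one in the gas phase, a rule that is off by 0.7 kcal/mol or less eight times out of ten; of the 88 ranked pairs the ranking survives in 78; for a single reaction energy the median shift, 0.3 kcal/mol, is not above the 0.3 kcal/mol by which a difference changes; the accuracy of the continuum model is not what these counts test. Carried over unchanged, this pair's difference would be off by 0.1 kcal/mol, within the 0.7 kcal/mol allowed; the ranking is the same both times: the phenyl member lies lower in the gas phase and in the conductor-like model of acetonitrile.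

How often such an estimate holds was counted on some computed cases of the class; for further cases it may hold less often.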